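`C/[N:8]=[N+:4](\C)[N-:6]C.C[C:1]#[C:9]C(F)(F)F`

Which atoms make up the ring in which the bonds change? At the saddle point the reacting atoms form a ring of five, N8, N4, N6, C9 and C1, in that order round the ring, in the reaction `C/[N:8]=[N+:4](\C)[N-:6]C.C[C:1]#[C:9]C(F)(F)F>>C[N:8]1[N:4](C)[N:6](C)[C:9](C(F)(F)F)=[C:1]1C`.

The step drawn here, read from left to right, is a 1,3-dipolar cycloaddition of an azimine to an alkyne.

What is the azimine? It is `C/[N:8]=[N+:4](\C)[N-:6]C`, an open chain of three nitrogen atoms. N4 stands in the middle and carries the formal positive charge. N6, at one end, carries the formal negative charge. N8, at the other end, is joined to N4 by a double bond, and N4 is joined to N6 by a single bond as drawn. Each of the three nitrogen atoms bears one methyl group.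

What is the alkyne? It is `C[C:1]#[C:9]C(F)(F)F`, with C1 and C9 joined by a triple bond. C1 bears a methyl group and C9 bears a trifluoromethyl group.

Which atom meets which? The two ends of the azimine carry the same substituent, so although the two alkyne carbons carry different ones, either orientation gives the same product. N8 meets C1, the carbon with the methyl group, and N6 meets C9, the carbon with the trifluoromethyl group.

Which bonds change? Two bonds form, N8-C1 and N6-C9. N8-N4 drops to a single bond. C1-C9, a triple bond in the alkyne, is a double bond in the product.

What is new in the product? In `C[N:8]1[N:4](C)[N:6](C)[C:9](C(F)(F)F)=[C:1]1C` a closed ring joins the three nitrogen atoms to C1 and C9. The ring carries a methyl group on each nitrogen, a methyl group on C1 and a trifluoromethyl group on C9, and the formal charges of the azimine are gone.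

In this class two molecules meet at the saddle point; level, geometries and harmonic frequencies: B3LYP-D3(BJ)/def2-SVP, gas phase; both barriers count from the separated molecules. The energy that vibrations keep at absolute zero, the zero-point energy, differs between starting point and saddle point: that difference is added. 17.1 kcal/mol in electronic energy, 18.1 kcal/mol with zero-point energy: a correction of +1.0 kcal/mol. Four in five of 338 counted reactions of the class show a correction from +0.7 kcal/mol to +1.3 kcal/mol, median +1.0 kcal/mol. What to try on a further reaction of the class: add 1.0 kcal/mol, allow a margin of 0.3 kcal/mol; at least four cases in five stayed inside that. 17.1 kcal/mol plus 1.0 kcal/mol makes 18.1 kcal/mol; computed: 18.1 kcal/mol; the gap, 0.0 kcal/mol, lies inside the margin.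

How often such an estimate holds was counted on some computed cases of the class; for further cases it may hold less often.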